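`COC(=O)[C:3](C(=O)OC)=[N+:4]=[N-:9].c1coc([C:6]#[CH:8])n1`

I start with the drawing. C3 is the carbon of the diazo unit, and it bears two methyl ester groups. It is bonded to N4, and N4 is bonded to N9. N9 is the terminal nitrogen, and N4 is its sole neighbour. That is one partner. The other partner is an alkyne. C6 bears an oxazole ring, attached through the ring carbon that sits between the ring oxygen and the ring nitrogen. C8 is the terminal carbon and bears one hydrogen. C6 and C8 are joined by the triple bond. The atoms of the oxazole ring and of the ester groups stay out of the bond changes. The reaction as drawn is `COC(=O)[C:3](C(=O)OC)=[N+:4]=[N-:9].c1coc([C:6]#[CH:8])n1>>COC(=O)[C:3]1(C(=O)OC)[N:4]=[N:9][C:6](c2ncco2)=[CH:8]1`.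

As drawn, from left to right, this step is a 1,3-dipolar cycloaddition of a diazo compound to an alkyne.

Now I read the changes off the two sides. C3-C8 is a new bond. N9-C6 is a new bond. That makes two bonds that form. C3-N4 is drawn double on the left and single on the right. C8-C6 is drawn triple on the left and double on the right. The product has a new ring of five atoms. Both ester groups stay on C3, the oxazole stays on C6, and the hydrogen stays on C8. That is all I can read off the drawing, so I turn to the calculation.

Unless something else is named, an energy here is an electronic energy at B3LYP-D3(BJ)/def2-SVP in the gas phase and a barrier is counted from the complex of the two partners. By bond order is meant the Wiberg bond order in the IAO basis.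

I fix my eye on C3 and C8, then on N9 and C6. At 3% of the stretch of the path in which the bonds change, the electronic energy at B3LYP-D3(BJ)/def2-SVP in the gas phase is 17.3 kcal/mol above the complex of the two partners, with C3-C8 at 2.52 Å (bond order 0.07), N9-C6 at 2.60 Å (0.05).

Where does the transition state lie? The transition state lies at 35% of the stretch of the path in which the bonds change.

How high does it stand? The saddle point carries a barrier of 25.6 kcal/mol at B3LYP-D3(BJ)/def2-SVP in the gas phase, in electronic energy, above the complex of the two partners. Beside it stands a barrier of 27.3 kcal/mol at ωB97M-V/def2-TZVP//B3LYP-D3(BJ)/def2-SVP in the gas phase, in electronic energy, above the complex of the two partners.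

How far have the forming bonds come at the transition state? At the transition state the two forming bonds stand, on average, at 30% of their change in bond order; under 40% counts as early and over 60% as late, so it is early; the per cent of the stretch measures something else, the place on the way. Along the path the bonds change in one stage.

I go back to C3 and C8, then to N9 and C6. At 77% of the stretch of the path in which the bonds change, the electronic energy at B3LYP-D3(BJ)/def2-SVP in the gas phase is 2.5 kcal/mol below the complex of the two partners, with C3-C8 at 1.64 Å (bond order 0.90), N9-C6 at 1.81 Å (0.79).

The point at 77% of that stretch is not the path's end: its energy stands 28.6 kcal/mol above the minimum at the product end of the path. The step carries a reaction energy of -31.1 kcal/mol at B3LYP-D3(BJ)/def2-SVP in the gas phase, in electronic energy, between the minima at the two ends of the path.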